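`C/[N+:9]([O-:3])=[CH:7]/c1cccc(Cl)c1.CS[C:4]#[C:8]C`

The bonds to make join O3 and C7 of `C/[N+:9]([O-:3])=[CH:7]/c1cccc(Cl)c1` to the two triply bonded carbons, C4 and C8, of `CS[C:4]#[C:8]C`. Nothing is broken outright: C7-N9 drops to a single bond, and the triple bond C4-C8 ends up as a double bond.

Now look at what C4 and C8 carry. C4 bears the methylthio group and C8 the methyl group, and each of these carbons can go to either end of the other molecule. That is your fork. Pair O3 with C4 and C7 with C8, and you have `C/[N+:9]([O-:3])=[CH:7]/c1cccc(Cl)c1.CS[C:4]#[C:8]C>>CS[C:4]1=[C:8](C)[C@@H:7](c2cccc(Cl)c2)[N:9](C)[O:3]1`, the path with the methylthio-bearing carbon at oxygen. Pair O3 with C8 and C7 with C4, and you have `C/[N+:9]([O-:3])=[CH:7]/c1cccc(Cl)c1.CS[C:4]#[C:8]C>>CS[C:4]1=[C:8](C)[O:3][N:9](C)[C@H:7]1c1cccc(Cl)c1`, the path with the methylthio-bearing carbon at carbon. Either way a ring of five atoms closes, made up of O3, N9, C7, C4 and C8.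

So what do you want to know? How far has each new bond come at each transition state? How high is each barrier? And what do the two transition states look like side by side?

Begin with the new bonds. For what comes now, the bond orders are of Wiberg's kind, in the IAO basis and the charges are IAO charges, at B3LYP-D3(BJ)/def2-SVP. Take the pairing of O3 with C4: C7-C8 stands at 37% of its change in bond order at the transition state of the methylthio-bearing carbon at oxygen path, and O3-C4 stands at 27% of its change in bond order. Now the other pairing: C7-C4 stands at 31% of its change in bond order at the transition state of the methylthio-bearing carbon at carbon path, and O3-C8 stands at 32% of its change in bond order. Which of this second pair of bonds has come further? At the transition state of the methylthio-bearing carbon at carbon path, O3-C8 and C7-C4 are about equally far along. And where do the saddle points stand on their paths? The transition state is early in both paths.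

Now you can ask about heights. The level is ωB97M-V/def2-TZVP//B3LYP-D3(BJ)/def2-SVP in the gas phase, the energies are given in electronic energy and a barrier is counted from the separated molecules, unless something else is named. How high is each barrier, then? From the methylthio-bearing carbon at carbon path to the methylthio-bearing carbon at oxygen path the barrier in electronic energy above the separated molecules at ωB97M-V/def2-TZVP//B3LYP-D3(BJ)/def2-SVP in the gas phase goes up by 2.9 kcal/mol, from 12.6 kcal/mol to 15.5 kcal/mol. Which path does the calculation favour? The methylthio-bearing carbon at carbon path is favoured over the methylthio-bearing carbon at oxygen path, of the paths computed.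

What can you see at the two saddle points themselves? Take the charges. The charge on C7 at the transition state of the methylthio-bearing carbon at carbon path, -0.02 e, and that at the transition state of the methylthio-bearing carbon at oxygen path, -0.03 e, are about the same. The oxygen end comes next, with a charge of -0.45 e on O3 at the transition state of the methylthio-bearing carbon at oxygen path and a charge of -0.43 e on O3 at the transition state of the methylthio-bearing carbon at carbon path. For the carbon that carries the methylthio group, you have a charge of -0.19 e on C4 at the transition state of the methylthio-bearing carbon at oxygen path and a charge of -0.29 e on C4 at the transition state of the methylthio-bearing carbon at carbon path. For the carbon that carries the methyl group, you have a charge of -0.08 e on C8 at the transition state of the methylthio-bearing carbon at oxygen path and a charge of 0.01 e on C8 at the transition state of the methylthio-bearing carbon at carbon path.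

What about the two rings at the end of the paths, `CSC1=C(C)[C@@H](c2cccc(Cl)c2)N(C)O1` and `CSC1=C(C)ON(C)[C@H]1c1cccc(Cl)c1`? The reaction energy in electronic energy between the separate, relaxed molecules of the two sides at ωB97M-V/def2-TZVP//B3LYP-D3(BJ)/def2-SVP in the gas phase on the methylthio-bearing carbon at carbon path, -50.9 kcal/mol, is lower than that on the methylthio-bearing carbon at oxygen path, -46.8 kcal/mol.

Finally, put the barriers from the geometry calculation beside the gap you have just seen: the barrier in electronic energy above the separated molecules at B3LYP-D3(BJ)/def2-SVP in the gas phase on the methylthio-bearing carbon at carbon path, 8.5 kcal/mol, is lower than that on the methylthio-bearing carbon at oxygen path, 10.1 kcal/mol.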